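The forecaster thought at once of a cycloaddition that closes a ring in a single pass. Let us put the structures on the board and follow that thought. One molecule is `CC[C:1]#[N+:6][O-:3]`, a linear chain in which an ethyl group sits on C1, C1 is drawn triply bonded to N6, and N6 carries the formal positive charge against the negative one on O3. The other is `[CH2:2]=[C:8](CO)C(=O)OC`, an alkene whose carbon C8 bears both the methyl ester group and the hydroxymethyl group, while C2 is a plain methylene end. To fix our names, partner A is `CC[C:1]#[N+:6][O-:3]`, which bears C1, O3 and N6, and partner B is `[CH2:2]=[C:8](CO)C(=O)OC`, which bears C2 and C8. In the product `CC[C:1]1=[N:6][O:3][CH2:2][C@:8]1(CO)C(=O)OC` we see what has to happen. C1-C8 forms. O3-C2 forms. The drawn triple bond C1-N6 drops to a double bond, and C8-C2 drops to a single bond. The ring as drawn in the product has five members, and C8 becomes a quaternary carbon within it.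

Now the reasoning from the structures alone. The forecaster reasoned that the methylene end of the alkene should be its electrophilic end, and mistook the carbon end of the dipole for its nucleophilic end, which in a nitrile oxide is the oxygen. On that mistaken premise the forecaster took the pairing asked for here, carbon onto the substituted alkene carbon and oxygen onto the methylene, to be the mismatched one. It reasoned also that the approach to a carbon about to become quaternary should be costly. The forecaster concluded that both effects should push the barrier above what such a dipole would otherwise need with this kind of alkene. On geometry, the forecaster argued that the supposed mismatch should even out the two forming bonds, so that their lengths would come close to one another. It thought the carbon-carbon bond should be the slightly shorter of the two, since that kind of bond was thought to run ahead of the carbon-oxygen one in these additions. Finally, the forecaster judged that a strongly energy-releasing reaction should place its transition state early.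

We turn to the calculation, and we start with the geometry of the saddle point, where the reacting atoms form a ring of five atoms and the ester arrangement is s-trans. The carbon-carbon contact comes out with C1-C8 measuring 2.27 Å at the transition state, against C1-C8 measuring 1.53 Å at the product end of the path. The blind forecast of 2.25 Å for C1-C8 at the transition state is 0.02 Å shorter than the calculated value and counts as a hit. The other contact is the one from oxygen to the methylene carbon, and the optimised structure has O3-C2 measuring 2.11 Å, with O3-C2 measuring 1.44 Å at the product end of the path. On this second distance, the blind forecast of 2.30 Å for O3-C2 at the transition state is 0.19 Å longer than the calculated value. The guess that the carbon-carbon bond would be the shorter of the two does not hold.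

Lengths are one way to look at a bond in the making; bond orders are another. A word on definitions: the bond orders are of Wiberg's kind, in the IAO basis and the charges are IAO charges, at B3LYP-D3(BJ)/def2-SVP. With those in hand, C1-C8 has covered 28% of the way to its product bond order at the transition state, and O3-C2 has covered 34% of the way to its product bond order. We can also write down that on average the two forming bonds stand at 31% of their change in bond order. Where does that put the saddle point on the path? The blind forecast that the transition state would be early holds: this is an early transition state.

What remains on the board is the height of the climb, and for that we need a convention: unless something else is named, an energy here is an electronic energy at B3LYP-D3(BJ)/def2-TZVP on geometries from B3LYP-D3(BJ)/def2-SVP in the gas phase, and a barrier is counted from the separated molecules. At the geometry level itself we find a barrier of 3.0 kcal/mol in electronic energy above the separated molecules at B3LYP-D3(BJ)/def2-SVP in the gas phase. We can split that number into its parts. On the cost side we write an electronic distortion energy of partner A of 19.6 kcal/mol at B3LYP-D3(BJ)/def2-SVP in the gas phase and an electronic distortion energy of partner B of 6.1 kcal/mol at B3LYP-D3(BJ)/def2-SVP in the gas phase. Against these stands an electronic interaction energy of -22.8 kcal/mol between the two distorted partners at the transition state at B3LYP-D3(BJ)/def2-SVP in the gas phase. For the whole step the computed result is a reaction energy in electronic energy between the separate, relaxed molecules of the two sides at B3LYP-D3(BJ)/def2-TZVP//B3LYP-D3(BJ)/def2-SVP in the gas phase that comes to -35.5 kcal/mol. The number we were after all along is a barrier of 8.3 kcal/mol in electronic energy above the separated molecules at B3LYP-D3(BJ)/def2-TZVP//B3LYP-D3(BJ)/def2-SVP in the gas phase. As for the height, the blind forecast of 13.5 kcal/mol for the barrier in electronic energy above the separated molecules at B3LYP-D3(BJ)/def2-TZVP//B3LYP-D3(BJ)/def2-SVP in the gas phase lies 5.2 kcal/mol over the calculated value. This step's reaction energy is better taken from ωB97M-V/def2-TZVP, which on the same geometries gives -47.0 kcal/mol. ωB97M-V/def2-TZVP also gives this step a barrier of 9.0 kcal/mol, though it may overshoot there.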